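We start from the bonds that change, and we put the whole step on the board: `[Rh+2:3]<-1<-2<-3<-4(<-[n:2]5c(OC)nc(nc5-c5cccc([cH:4]5)F)OC)(<-[c]5([c]1(C)[c]2(C)[c]3([c-]45C)C)C)[O:6]C(C(C)(C)C)=[O:5]>>[Rh+2:3]<-1<-2<-3<-45(<-[c]6(C)[c-]1(C)[c]2([c]3(C)[c]46C)C)(<-[O:6]=C([OH:5])C(C)(C)C)<-[n:2]1c(-c2[c:4]5c(ccc2)F)nc(nc1OC)OC`. As drawn, Rh3-C4 and H4-O5 form, and C4-H4 breaks. The step is a carbon-hydrogen cleavage at rhodium in which a bound carboxylate takes the hydrogen. Now we read what sits on the metal. At the start Rh3 bears pentamethylcyclopentadienyl and pivalate. Besides those groups, Rh3 holds N2, a nitrogen of a triazine ring that carries methoxy groups on carbon. The ring carbon beside N2 bears a fluorophenyl group, and C4 belongs to that aryl ring: it carries H4 and sits between the carbon joined to the triazine and the carbon that bears fluorine. On the pivalate, O6 is bonded to Rh3, while O5 is the carbonyl oxygen, free of the metal. In the end form, the departing pivalic acid stays on the metal through O6, and the aryl ring, the triazine and Rh3 share a new metallacycle through N2 and C4.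

The drawing leaves questions open for us. How near does C4 stand to the metal before the hydrogen moves? What does the barrier count, and what lies outside it? Where is H4 in the transition structure, and does it travel in a line from C4 to O5? Do O6 and N2 keep their hold on the metal along the way? How much does the step cost, and how far downhill does it end?

A neural network potential named OrbMol v2 yielded the energies and geometries. The whole is a singly charged cation, treated without a counterion. This is one step of the cycle, from a complex taken as already formed. We take the questions in turn. At the start C4 is within reach of Rh3, a contact that is not drawn. Opening the carboxylate chelate comes before this step and is not in the barrier. Now we follow the new bond to the metal. Rh3-C4 moves from 2.60 Å in the reactant form to 2.26 Å at the saddle and to 2.05 Å in the product form. The migrating atom comes next: C4-H4 runs from 1.09 Å in the reactant form to 1.30 Å in the transition structure, and H4-O5 is 1.35 Å in the transition state and 0.98 Å in the product form. At the transition state the angle C4-H4-O5 comes to 165°. We turn to the atoms that stay on the metal. Rh3-O6 comes to 2.09 Å in the transition state, against 2.04 Å in the reactant form and 2.16 Å in the product form. Rh3-N2 stands at 2.12 Å at the saddle point, against 2.12 Å in the reactant form and 2.11 Å in the product form. At the transition state the angle O6-Rh3-C4 comes to 99°. At the transition state the angle N2-Rh3-C4 is 75°, in the product form 77°.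

That completes the geometry, and we move to the energies. OrbMol v2 aims to copy ωB97M-V/def2-TZVPD, and a small network trained at that level on like steps corrected the electronic energies. Zero-point energy is left out of the electronic energies, and a hydrogen moves in this step. Gas-phase electronic energy is meant, counted from the starting form. We locate a saddle point 5.0 kcal/mol above the start. A single starting conformer lies behind the barrier. Counted from the start, the final form is 12.1 kcal/mol lower. We also read a barrier that comes to 17.1 kcal/mol for the way back.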